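`Fc1cccc([C:9]2=[CH:3][C:6](=[O:5])[C:7](=[O:2])[O:4]2)c1>>Fc1cccc([C:9]([CH:3]=[C:6]=[O:5])=[O:4])c1.[C-:7]#[O+:2]`

`FC(F)[C:9]1=[CH:3][C:6](=[O:5])[C:7](=[O:2])[O:4]1>>FC(F)[C:9]([CH:3]=[C:6]=[O:5])=[O:4].[C-:7]#[O+:2]`

The pair shown is made of two reactions of a single class: from left to right as drawn, a loss of carbon monoxide from a furan-2,3-dione to an alpha-oxoketene each time.

Same in both: the left-hand side is one five-membered ring of O4, C7, C6, C3 and C9, with O2 on C7 and O5 on C6, and the right-hand side is two separate molecules, an open-chain alpha-oxoketene and carbon monoxide. The bond changes can be written once for the 3-fluorophenyl member and the difluoromethyl member. Two bonds break: O4-C7 and C7-C6. C7 and O2 make up the carbon monoxide, and the ring is gone. No two atoms are bonded on the right-hand side that are unbonded on the left. The right-hand side has changed bonds between atoms already joined: O4-C9 rises to a double bond, which gives the ketone; C6-C3 rises to a double bond, which gives the ketene chain of C3, C6 and O5; C7-O2 rises to a triple bond; C3-C9 drops to a single bond. The one change between the two reactions is the group on C9: 3-fluorophenyl in the 3-fluorophenyl member, difluoromethyl in the difluoromethyl member. On the left-hand side it sits on the ring carbon C9, next to O4, an end of a broken bond. On the right-hand side it sits on C9 as the ketone carbon, directly on an atom of O4-C9 and C3-C9.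

Reactants and products keep their gas-phase structures, and the solvent model is applied to these in a single-point calculation; only the medium changes; the reaction energies stay electronic and at B3LYP-D3(BJ)/def2-SVP; two reaction energies within 1.0 kcal/mol of each other are too close to call; otherwise the more negative one is named as the lower; a reaction energy is, for both members, the difference between the separate, relaxed molecules of the two sides, left-hand side subtracted from right-hand side.

The reaction energies in the gas phase are 21.9 kcal/mol (the 3-fluorophenyl member) and 16.5 kcal/mol (the difluoromethyl member); the two differ by 5.4 kcal/mol, with the difluoromethyl member the lower.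

In a conductor-like polarizable continuum model of acetonitrile, 23.5 kcal/mol is computed as the reaction energy of the 3-fluorophenyl member, 18.0 kcal/mol as that of the difluoromethyl member, so that the difluoromethyl member lies 5.5 kcal/mol lower.

The difference, the difluoromethyl member's reaction energy less the 3-fluorophenyl member's, is itself a reaction energy: that of a formal exchange, the difluoromethyl member's reaction run forwards and the 3-fluorophenyl member's run backwards.

On going from the gas phase to the conductor-like model of acetonitrile the reaction energy of the 3-fluorophenyl member shifts by +1.6 kcal/mol, the one of the difluoromethyl member by +1.5 kcal/mol; that takes the difference from -5.4 kcal/mol to -5.5 kcal/mol: a change of 0.1 kcal/mol.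

For this class the count runs over 341 pairs, which draw on 235 reactions: one reaction energy shifts by 1.7 kcal/mol and a pair's difference by 0.4 kcal/mol (median sizes); in eight pairs out of ten the difference changes by 1.0 kcal/mol at most; 196 pairs can be ranked in the gas phase, and in the conductor-like model of acetonitrile the ranking is unchanged in 185, reversed in 1 and lost, as too close, in 10; that count includes this pair.

Looking ahead to the next pair of this class, carry the difference in the gas phase over unchanged; eight times out of ten the difference in the conductor-like model of acetonitrile lies within 1.0 kcal/mol of that; of the 196 ranked pairs the ranking survives in 185; the 0.4 kcal/mol of a difference compares with 1.7 kcal/mol for a reaction energy on its own: at least double; the 1.0 kcal/mol reflects how the differences scatter, not how accurate the continuum model is.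

This pair: a change of 0.1 kcal/mol in the difference, within the 1.0 kcal/mol that covers eight pairs in ten; in the gas phase as in the conductor-like model of acetonitrile, the lower reaction energy belongs to the difluoromethyl member.

How often such an estimate holds was counted on some computed cases of the class; for further cases it may hold less often.

B3LYP-D3(BJ)/def2-SVP puts the gas-phase reaction energies too high: on the same geometries ωB97M-V/def2-TZVP gives +13.9 kcal/mol for the 3-fluorophenyl member and +9.9 kcal/mol for the difluoromethyl member.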